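`CC(=O)N(C)c1cccc(-[n:9]2[n:1][n:8][c:6](C)[n:3]2)c1`

A methyl group sits on C6 of the tetrazole ring and a benzene ring sits on N9, the ring nitrogen flanked by N1 and N3: `CC(=O)N(C)c1cccc(-[n:9]2[n:1][n:8][c:6](C)[n:3]2)c1>>CC(=O)N(C)c1cccc([N-:9][N+:3]#[C:6]C)c1.[N:1]#[N:8]`. The step drawn here, read from left to right, is a loss of dinitrogen from a 2,5-disubstituted tetrazole to a nitrile imine. The reactant is a single neutral molecule with two rings joined by one carbon-nitrogen bond. Its tetrazole is a five-membered ring of four nitrogen atoms and one carbon atom, running N9, N1, N8, C6, N3 and back to N9. C6 lies between N8 and N3, and N1, N8 and N3 carry no substituent. On the benzene ring, meta to the carbon attached to N9, stands an amide nitrogen bearing a methyl group and an acetyl group; this amide lies outside the bonds that change and stands in the product as drawn in the reactant. The dinitrogen product is made of N1 and N8, which are neighbours in the ring. Two ring bonds break: C6-N8 and N9-N1. These two lie on either side of the N1, N8 pair, so the pair leaves as one unit and the tetrazole ring opens. N1-N8 rises to a triple bond in the free dinitrogen molecule. The open chain that stays runs from the benzene ring through N9 and N3 to C6 and its methyl group. In it, C6-N3 rises to a triple bond, N3 bears a formal positive charge, and N9, now bonded only to its benzene ring carbon and to N3, bears a formal negative charge. Barriers from the minimum at the reactant end of the path, in electronic energy, in the gas phase, on geometries optimised at B3LYP-D3(BJ)/def2-SVP. This step's barrier reads 44.6 kcal/mol at M06-2X/def2-TZVP and 45.8 kcal/mol at ωB97M-V/def2-TZVP, a move by +1.2 kcal/mol. Eight of ten of the 55 steps of its class computed alike show a move between +1.0 kcal/mol and +1.5 kcal/mol, with a median of +1.3 kcal/mol: this step lies inside that span. What to allow for on a next step of this class computed alike: 0.3 kcal/mol around the barrier at M06-2X/def2-TZVP with the class's median added, as in eight of ten or more of these steps. On this step itself 44.6 kcal/mol with the median added gives 45.9 kcal/mol, 0.1 kcal/mol from the 45.8 kcal/mol at ωB97M-V/def2-TZVP: within that allowance; taken as it is, the barrier at M06-2X/def2-TZVP misses that at ωB97M-V/def2-TZVP by 1.2 kcal/mol; this step is itself among the 55 steps counted.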